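Put this step on the board with me and read it from left to right: `[N-:4]=[N+:6]=[O:2].COC(OC)[C:8](C)=[CH2:5]>>COC(OC)[C@:8]1(C)[O:2][N:6]=[N:4][CH2:5]1`. The forecaster thought that the linear three-atom molecule on the left would be a very reluctant reactant, hard to bend and hard to polarize.

Before you follow that thought, name what you are looking at. As drawn, from left to right, this step is a 1,3-dipolar cycloaddition of nitrous oxide to an alkene. Partner A is `[N-:4]=[N+:6]=[O:2]`, which bears O2, N4 and N6, and partner B is `[CH2:5]=[C:8](C)C(OC)OC`, which bears C5 and C8. What can you read off the drawing alone? Two bonds form, O2-C8 and N4-C5. C8-C5 drops to a single bond in the same step, and O2-N6 drops to a single bond as well. The product carries a five-membered ring. On that ring C8 keeps its methyl group and its acetal group, and C5 is a plain methylene end with two hydrogens.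

Now suppose you have only these structures and no computer. How would you reach a barrier? The forecaster reasoned that the strongly stabilized pi system of the left-hand molecule would give it intrinsically poor reactivity. It reasoned that joining two molecules into one ordered ring should add an entropic cost at room temperature. It thought that the mild donor effect of the alkyl substitution would take a little of that back.

What about the two new bonds at the transition state? The forecaster expected N4 to be the better nucleophile, probably mistakenly, since in nitrous oxide the nucleophilic end is usually the oxygen. It expected C5 to be the more exposed carbon. It expected the methyl and acetal groups to impede the approach of O2 to C8. The forecaster concluded that O2-C8 would stay substantially longer than N4-C5.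

And the look of the transition state as a whole? The forecaster reasoned that much bond formation and bending of the three-atom unit would have taken place with the ring still open, and it concluded that the transition state would be central.

Now you open the calculation and take the same questions one at a time. What kind of path is it? The path runs in one stage. Take the nitrogen-carbon bond to begin with, at the methylene end. The optimised structure has N4-C5 at 1.99 Å at the transition state. The forecast of 2.05 Å for N4-C5 came out 0.06 Å too long, which counts as a hit. Turn to the carbon-oxygen bond. In the same structure you find O2-C8 at 2.12 Å. The forecast of 2.45 Å for O2-C8 came out 0.33 Å too long. Where do these two bonds settle? The path closes with O2-C8 at 1.45 Å at the product end of the path and N4-C5 at 1.47 Å.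

Lengths are one scale, and you also want a second one for the bonding itself: the bond orders are of Wiberg's kind, in the IAO basis and the charges are IAO charges, at B3LYP-D3(BJ)/def2-SVP. The calculation shows O2-C8 with a bond order of 0.30 at the transition state and N4-C5 with a bond order of 0.45. What of the bonds that were there from the start? Then come O2-N6 with a bond order of 1.39, C8-C5 with a bond order of 1.46 and N4-N6 with a bond order of 2.09. How far along are the forming bonds? O2-C8 has made 33% of its change in bond order, and N4-C5 has made 46% of its change in bond order. The two forming bonds have made 39% of their change in bond order on average, with a synchronicity of 0.83 at the transition state. The blind forecast that the transition state would be central does not hold: the saddle point is early.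

What do the charges on the two alkene carbons do? For the carbon with the methyl group, compare 0.00 e on C8 at the reactant end of the path with 0.07 e on C8 at the transition state. For the methylene end, compare -0.31 e on C5 at the reactant end of the path with -0.27 e on C5 at the transition state.

That leaves the energies, and you need the convention for them: unless something else is named, an energy here is a free energy (harmonic, 1 atm) at ωB97M-V/def2-TZVP on geometries from B3LYP-D3(BJ)/def2-SVP in the gas phase and a barrier is counted from the separated molecules. Where does the path end up? The calculation reports a -1.2 kcal/mol reaction energy at ωB97M-V/def2-TZVP//B3LYP-D3(BJ)/def2-SVP in the gas phase, in free energy (harmonic, 1 atm), between the separate, relaxed molecules of the two sides. Next, look at what each molecule pays to reach its geometry at the transition state. The electronic distortion energy of partner A at B3LYP-D3(BJ)/def2-SVP in the gas phase, 34.1 kcal/mol, is larger than that of partner B, 9.0 kcal/mol. Against that stands an electronic interaction energy of -21.6 kcal/mol between the two distorted partners at the transition state at B3LYP-D3(BJ)/def2-SVP in the gas phase. How high is the climb, then? The first figure to read is a barrier of 21.4 kcal/mol at B3LYP-D3(BJ)/def2-SVP in the gas phase, in electronic energy, above the separated molecules. Last comes a barrier of 39.0 kcal/mol at ωB97M-V/def2-TZVP//B3LYP-D3(BJ)/def2-SVP in the gas phase, in free energy (harmonic, 1 atm), above the separated molecules. The blind forecast of 38.0 kcal/mol for the barrier in free energy (harmonic, 1 atm) above the separated molecules at ωB97M-V/def2-TZVP//B3LYP-D3(BJ)/def2-SVP in the gas phase came out 1.0 kcal/mol too low, which counts as a hit.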